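Which bonds have to be made and broken in `C/[N+:3]([CH2-:7])=[CH:8]\C#N.CO[C:2](C)=[CH2:5]>>CO[C@@:2]1(C)[CH2:7][N:3](C)[C@@H:8](C#N)[CH2:5]1`, and what barrier does this step have?

The step drawn here, read from left to right, is a 1,3-dipolar cycloaddition of an azomethine ylide to an alkene.

The bonds to be made are C8-C5 and C7-C2; no bond breaks, and C5-C2 drops to a single bond. The azomethine ylide is a chain of three atoms: C7, N3 and C8. C7 is a methylene carbon with a formal negative charge. N3 carries a methyl group and a formal positive charge, and it is drawn with a double bond to C8, a carbon with one hydrogen and a cyano group. The alkene has a methylene end, C5, and a substituted end, C2, which bears a methoxy group and a methyl group. The product is a ring of five atoms, N3, C7, C2, C5 and C8, and it has no formal charge. N3 there has three single bonds, to C7, to C8 and to its methyl group. C2 and C8 are stereocentres, each drawn with one defined configuration.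

The barriers told here are electronic energies, all at B3LYP-D3(BJ)/def2-SVP; no structure was relaxed in a solvent model: each such model acts on the gas-phase geometries as they are; the zero of every barrier is the separated molecules.

In the gas phase this step's barrier is 6.6 kcal/mol; in a conductor-like polarizable continuum model of acetonitrile it is 9.3 kcal/mol; that makes a shift of +2.7 kcal/mol.

Among the steps counted for the class, 112 in all, the shifts centre on a median of +2.4 kcal/mol, with eight of ten inside +1.7 kcal/mol to +3.5 kcal/mol; this step belongs to those counted and lies within that span.

When a further step of the class is taken up, its barrier in the gas phase plus 2.4 kcal/mol stands for the one in the conductor-like model of acetonitrile; the margin that goes with the estimate is 1.1 kcal/mol, the span's greatest distance from the median; what the margin covers is the shift's spread among the counted steps, not a model's error.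

Carried out on this step, the rule gives 6.6 kcal/mol plus 2.4 kcal/mol, that is 9.0 kcal/mol, beside 9.3 kcal/mol computed in the conductor-like model of acetonitrile; the gap, 0.3 kcal/mol, lies inside the margin; without the 2.4 kcal/mol of the rule the gap is 2.7 kcal/mol.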